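`COc1ccc(/[CH:3]=[N+:6](/C)[O-:7])cc1.C1[CH:1]=[CH:8]1`

Where do C3-C1 and O7-C8 come from, the two bonds that have to be made here, and what has to give way for them? Read the reaction as drawn: `COc1ccc(/[CH:3]=[N+:6](/C)[O-:7])cc1.C1[CH:1]=[CH:8]1>>COc1ccc([C@@H:3]2[N:6](C)[O:7][C@H:8]3C[C@@H:1]23)cc1`. The step drawn here, read from left to right, is a 1,3-dipolar cycloaddition of a nitrone to an alkene.

Take the nitrone. C3 carries one hydrogen and a phenyl ring with a methoxy group para to C3, and a double bond joins C3 to N6. N6 bears a methyl group and O7, with a formal positive charge on N6 and a formal negative charge on O7.

What is the other molecule? It is cyclopropene: a three-membered ring in which a double bond joins C1 and C8, each with one hydrogen, and a methylene group is bonded to both.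

Which atom pairs with which? C3, the carbon end of the nitrone, pairs with C1, and O7, its oxygen end, pairs with C8.

What gives way? C3-N6 drops to a single bond, and C1-C8 drops to a single bond.

What is new in the product? You now have a ring through C3, N6, O7, C8 and C1, and it shares C1-C8 with the three-membered ring. C3 bears its hydrogen, the aryl ring, N6 and C1; C8 bears its hydrogen and O7; N6 is neutral and keeps its methyl group.

The two barriers told here count from the separated molecules; in this class two molecules meet at the saddle point; all at B3LYP-D3(BJ)/def2-SVP in the gas phase, the geometries and harmonic frequencies too. To the electronic barrier is added the change in zero-point energy, the energy that a molecule's vibrations keep even at absolute zero. +1.2 kcal/mol: that is the correction of this step, whose barrier is 5.7 kcal/mol in electronic energy and 6.9 kcal/mol with zero-point energy. Among 319 steps of this class the correction runs from +1.2 kcal/mol to +1.9 kcal/mol in four cases of five, with +1.6 kcal/mol as its median; the step told here lies at the lower end of that range. The rule to carry over: electronic barrier plus 1.6 kcal/mol gives the barrier with zero-point energy, within 0.4 kcal/mol for at least four in five counted steps. 5.7 kcal/mol plus 1.6 kcal/mol makes 7.3 kcal/mol; computed: 6.9 kcal/mol; the gap, 0.4 kcal/mol, lies inside the margin.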